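`C/[CH:4]=[CH:5]/[CH:1]=[CH:3]/Cl.C[CH:9]=[O:8]`

Ring of atoms where the bonds change: C4, C5, C1, C3, C9 and O8, six in all, with four carbons from one molecule and a carbon and an oxygen from the other. Reactants, with labels: `C/[CH:4]=[CH:5]/[CH:1]=[CH:3]/Cl` and `C[CH:9]=[O:8]`.

The chain molecule is an open-chain diene. Its four diene carbons run C4, C5, C1, C3, with double bonds drawn between C4 and C5 and between C1 and C3, and a single bond between C5 and C1. Both ends carry a substituent: C4 has a methyl group, C3 a chlorine atom, and each end also has one hydrogen. C5 and C1 each carry one hydrogen and nothing else. The other molecule is acetaldehyde: carbonyl carbon C9 with a methyl group and a hydrogen, and carbonyl oxygen O8 with no further substituent.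

What happens: C3-C9 forms and C4-O8 forms, so the chlorine end of the diene takes the aldehyde carbon and the methyl end takes the oxygen. In the same step C1-C5 rises to a double bond, while C3-C1, C5-C4 and C9-O8 each drop to a single bond. No atom leaves; both molecules end up whole in the one product, `C[C@H:4]1[CH:5]=[CH:1][C@@H:3](Cl)[C@H:9](C)[O:8]1`.

Reading the product: a six-membered ring of five carbons and one oxygen, a dihydropyran. O8 is flanked by C4 and C9, and each of these two carbons carries a methyl group, the one on C4 from the diene and the one on C9 from acetaldehyde. The chlorine stays on C3, which is now a saturated ring carbon bonded to C1 and C9. C3, C4 and C9 are the three stereocentres, each drawn with a defined configuration.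

As drawn, this reaction is a hetero-Diels-Alder reaction of a diene with a heterodienophile; a card of that class is counted over 54 such reactions that we have computed ourselves, each with a path that joins its two ends; all of them are computed here along the path that takes the exo approach, form pairings other than those of a cyclopentadiene, a furan, butadiene or a 1-substituted open-chain diene with an aliphatic aldehyde, and have 7 to 10 non-hydrogen atoms in all. Energies are electronic energies at ωB97M-V/def2-TZVP//B3LYP-D3(BJ)/def2-SVP in the gas phase; a barrier counts from the separated molecules. Eight of ten barriers of the card lie between 19.9 kcal/mol and 29.4 kcal/mol; the median is 22.3 kcal/mol. As an estimate for a member left out, the median of the others has a mean absolute error of 2.8 kcal/mol; for 52% of the members it lies within two kcal/mol. Left out in its turn, this reaction is given 22.3 kcal/mol. Calculated, the barrier is 24.8 kcal/mol. Against the card's middle eight tenths this barrier lies inside the span. The estimate came out 2.5 kcal/mol too low, a miss about as large as the card's mean error of 2.8 kcal/mol. At the saddle point, for C3-C9 eight of ten of the card's reactions have 1.74 Å to 2.08 Å, the card estimates 1.95 Å, and the calculation gives 2.09 Å; for C4-O8 eight of ten of the card's reactions have 2.00 Å to 2.30 Å, the card estimates 2.19 Å, and the calculation gives 2.00 Å. The saddle point is central, judged by how far the bond changes have come.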